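Read the groups off the drawing of `CC(C)(C)[CH:8]=[N+:3]=[N-:5].C/[CH:2]=[CH:6]\C=O>>CC(C)(C)[C@H:8]1[N:3]=[N:5][C@@H:6](C=O)[C@H:2]1C`. C8, the diazo carbon, carries a tert-butyl group and one hydrogen. N3 next to it holds the formal plus charge, and N5 beyond it holds the formal minus charge. On the alkene, C2 carries a methyl group and C6 carries the aldehyde group, and these two groups stand cis across C2-C6.

Which bonds must change? C8-C2 forms and N5-C6 forms, so a ring of five atoms closes. C8-N3 drops to a single bond, and C2-C6 drops to a single bond. The step drawn here, read from left to right, is a 1,3-dipolar cycloaddition of a diazo compound to an alkene.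

What should this cost you? The forecaster reasoned that the aldehyde group would speed the addition. The tert-butyl group on C8 and the methyl group on C2 should work against it. The forecaster judged that a diazo compound would add easily to such an alkene.

And what should the step release? The forecaster reasoned that two pi bonds going over to two sigma bonds would make the step downhill. It thought that the lost conjugation of the aldehyde group would take something back. The tert-butyl and methyl groups and the nitrogen-nitrogen double bond in the ring should take something back as well.

Now go to the saddle point. There the reacting atoms form a ring of five atoms, and the carbonyl group on C6 is s-cis, with its oxygen on the same side of its bond to C6 as C2-C6.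

How high is the barrier? Unless something else is named, an energy here is an electronic energy at ωB97M-V/def2-TZVP on geometries from B3LYP-D3(BJ)/def2-SVP in the gas phase and a barrier is counted from the separated molecules. The calculation finds a barrier of 12.3 kcal/mol in electronic energy above the separated molecules at ωB97M-V/def2-TZVP//B3LYP-D3(BJ)/def2-SVP in the gas phase. The blind forecast of 14.0 kcal/mol for the barrier in electronic energy above the separated molecules at ωB97M-V/def2-TZVP//B3LYP-D3(BJ)/def2-SVP in the gas phase was 1.7 kcal/mol too high, which counts as a hit.

You can quote the same saddle point in other kinds of energy. Zero-point energy brings a barrier of 14.4 kcal/mol in electronic energy with zero-point energy above the separated molecules at ωB97M-V/def2-TZVP//B3LYP-D3(BJ)/def2-SVP in the gas phase. Enthalpy comes next, with a barrier of 13.5 kcal/mol in enthalpy above the separated molecules at ωB97M-V/def2-TZVP//B3LYP-D3(BJ)/def2-SVP in the gas phase.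

What is the free energy of activation? It is the height of the saddle point with thermal motion counted in, the quantity that enters the rate. Here you have a barrier of 28.7 kcal/mol in free energy (harmonic, 1 atm) above the separated molecules at ωB97M-V/def2-TZVP//B3LYP-D3(BJ)/def2-SVP in the gas phase. Treat the low modes after Grimme and you arrive at a barrier of 28.6 kcal/mol in free energy (low modes after Grimme, 1 atm) above the separated molecules at ωB97M-V/def2-TZVP//B3LYP-D3(BJ)/def2-SVP in the gas phase. Switch the standard state and you have a barrier of 26.8 kcal/mol in free energy (harmonic, 1 M) above the separated molecules at ωB97M-V/def2-TZVP//B3LYP-D3(BJ)/def2-SVP in the gas phase. Keep that standard state, treat the low modes after Grimme again, and you arrive at a barrier of 26.8 kcal/mol in free energy (low modes after Grimme, 1 M) above the separated molecules at ωB97M-V/def2-TZVP//B3LYP-D3(BJ)/def2-SVP in the gas phase.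

What about the level of theory, with the geometries kept? On the geometries optimised at B3LYP-D3(BJ)/def2-SVP, the saddle point's and those of the minima on both sides, the barrier in electronic energy above the separated molecules in the gas phase comes to 8.3 kcal/mol at B3LYP-D3(BJ)/def2-SVP, 6.7 kcal/mol at B3LYP-D3(BJ)/6-31G(d), 11.4 kcal/mol at ωB97X-D/def2-SVP and 12.3 kcal/mol at ωB97M-V/def2-TZVP. Now take the geometry's own level as your reference. Going from B3LYP-D3(BJ)/def2-SVP to B3LYP-D3(BJ)/6-31G(d)//B3LYP-D3(BJ)/def2-SVP, in electronic energy in the gas phase, lowers the barrier, counted from the separated molecules, by 1.6 kcal/mol. Going from B3LYP-D3(BJ)/def2-SVP to ωB97X-D/def2-SVP//B3LYP-D3(BJ)/def2-SVP, in electronic energy in the gas phase, raises the barrier, counted from the separated molecules, by 3.1 kcal/mol.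

Where does the step lead? The step delivers a reaction energy that comes to -34.9 kcal/mol in electronic energy between the separate, relaxed molecules of the two sides at ωB97M-V/def2-TZVP//B3LYP-D3(BJ)/def2-SVP in the gas phase. The blind forecast of -38.0 kcal/mol for the reaction energy in electronic energy between the separate, relaxed molecules of the two sides at ωB97M-V/def2-TZVP//B3LYP-D3(BJ)/def2-SVP in the gas phase was 3.1 kcal/mol too low. The path has a reaction energy that comes to -26.1 kcal/mol in electronic energy between the minima at the two ends of the path at ωB97M-V/def2-TZVP//B3LYP-D3(BJ)/def2-SVP in the gas phase. The geometry's own level gives a reaction energy that comes to -17.1 kcal/mol in electronic energy between the minima at the two ends of the path at B3LYP-D3(BJ)/def2-SVP in the gas phase.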